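Notes to self, read the drawings before anything else. The dipole `[CH:3]#[N+:4][NH-:1]` has a single hydrogen on its carbon end, C3, and a single hydrogen on its nitrogen end, N1. N4 in the middle has no hydrogen and carries the formal plus charge, N1 carries the formal minus charge, and C3 is triple-bonded to N4. The partner is the diene `C=CC[CH:6]=[CH2:7]`, and only the double bond between C6 and C7 takes part. C7 is a methylene end with two hydrogens. C6 has one hydrogen and the allyl chain. The chain's own double bond stays untouched on both paths. Neither dipole end bears anything beyond its hydrogen, so the allyl group on C6 is the one thing that tells the two alkene ends apart.

That gives a fork, with two ways of joining the same partners. On the path called substituted carbon at nitrogen, written out as `[CH:3]#[N+:4][NH-:1].C=CC[CH:6]=[CH2:7]>>C=CC[C@@H:6]1[NH:1][N:4]=[CH:3][CH2:7]1`, C3-C7 and N1-C6 form, which bonds the allyl-bearing C6 to N1 and gives `C=CC[C@H]1CC=NN1`. On the path called substituted carbon at carbon, written out as `[CH:3]#[N+:4][NH-:1].C=CC[CH:6]=[CH2:7]>>C=CC[C@@H:6]1[CH:3]=[N:4][NH:1][CH2:7]1`, C3-C6 and N1-C7 form, which bonds the allyl-bearing C6 to C3 and gives `C=CC[C@@H:6]1[CH:3]=[N:4][NH:1][CH2:7]1`. On each path C6-C7 drops to a single bond and C3-N4 drops to a double bond. The reacting atoms C3, N4, N1, C6 and C7 form a ring of five atoms at each transition state.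

The forecaster reasoned that C3 should carry the larger lobe in the occupied frontier orbital of the dipole. It reasoned that C7 should carry the larger lobe of the alkene because the alkyl group polarises the double bond toward that end. The forecaster argued that large lobe should meet large lobe, joining C3 to C7 and N1 to C6. It argued that this alignment would keep the allyl group away from the new carbon-carbon bond. The other alignment was thought to put the allyl-bearing carbon next to the hydrogen on C3. The forecaster expected that the substituted carbon at nitrogen path would have the lower barrier.

What follows is electronic energy at ωB97M-V/def2-TZVP on geometries from B3LYP-D3(BJ)/def2-SVP in the gas phase wherever nothing else is named, with each barrier counted from the separated molecules. The blind forecast that the substituted carbon at nitrogen path would have the lower barrier does not hold: the barrier in electronic energy above the separated molecules at ωB97M-V/def2-TZVP//B3LYP-D3(BJ)/def2-SVP in the gas phase on the substituted carbon at nitrogen path, 8.4 kcal/mol, and that on the substituted carbon at carbon path, 9.0 kcal/mol, are about the same.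

Next, the bonds at each saddle point, with one convention noted: the bond orders are of Wiberg's kind, in the IAO basis, at B3LYP-D3(BJ)/def2-SVP. Take the path that joins C3 to C7. C3-C7 has covered 26% of the way to its product bond order at the transition state of the substituted carbon at nitrogen path, and N1-C6 has covered 21% of the way to its product bond order. Now the path that joins C3 to C6. C3-C6 has covered 27% of the way to its product bond order at the transition state of the substituted carbon at carbon path, and N1-C7 has covered 24% of the way to its product bond order. C3-C6 and N1-C7 are about equally far along at the transition state of the substituted carbon at carbon path.

Setting the two saddle points side by side, the two paths are about the same in the mean share of their change in bond order that the two forming bonds have made and the synchronicity, all at the transition state. As for where they sit along their paths, the transition state is early in both paths.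

Past the saddle points come the two ring products: the reaction energy in electronic energy between the separate, relaxed molecules of the two sides at ωB97M-V/def2-TZVP//B3LYP-D3(BJ)/def2-SVP in the gas phase on the substituted carbon at carbon path, -67.8 kcal/mol, is higher than that on the substituted carbon at nitrogen path, -70.3 kcal/mol.

Back to the two saddle points and the gap between them: the barrier in electronic energy above the separated molecules at ωB97M-V/def2-TZVP//B3LYP-D3(BJ)/def2-SVP in the gas phase of the substituted carbon at carbon path and that of the substituted carbon at nitrogen path lie 0.6 kcal/mol apart, which counts as about the same. The substituted carbon at nitrogen path and the substituted carbon at carbon path lie too close to name a winner. One more pair of barriers belongs in these notes: the barrier in electronic energy above the separated molecules at B3LYP-D3(BJ)/def2-SVP in the gas phase on the substituted carbon at nitrogen path, 4.8 kcal/mol, and that on the substituted carbon at carbon path, 5.7 kcal/mol, are about the same.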